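Which groups sit on the reacting atoms? One molecule, `CC(C)/[CH:4]=[S+:5]/[O-:1]`, is built around the chain C4, S5, O1. C4 carries one hydrogen and an isopropyl group and is drawn with a double bond to S5. S5 bears a formal plus charge, and O1, at the other end of the chain, bears a formal minus charge. The other molecule, `CCO[C:6](C)=[CH2:7]`, has its double bond between C6 and C7. C7 is a bare methylene end with two hydrogens, while C6 carries a methyl group and an ethoxy group, whose oxygen is bonded directly to C6.

Where do the two molecules join? The product as drawn is `CCO[C@:6]1(C)[O:1][S:5][C@@H:4](C(C)C)[CH2:7]1`. Its ring runs from C4 through S5, O1, C6 and C7 and back to C4, which makes five ring atoms. The methylene end C7 is now bonded to C4, and O1 is bonded to C6, the carbon with the ethoxy group.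

Which bonds change? Two bonds form, C4-C7 and O1-C6. C4-S5 drops to a single bond, and C7-C6 drops to a single bond as well. Every atom of the two molecules stays in the product, and the drawn product carries no formal charges. The isopropyl group stays on C4, and the methyl and ethoxy groups stay on C6. Both of these carbons are drawn as stereocentres.

What shape does the transition state have? The reacting atoms form a ring of five atoms at the saddle point, and the arrangement is endo. Endo and exo go by the alkene's methyl group here, and not by its ether group.

Each number in a solvent rests on single points at the gas-phase geometries, in electronic energy at B3LYP-D3(BJ)/def2-SVP, and is set against the gas phase; the barrier is counted from the complex of the two partners; up to 0.5 kcal/mol counts as about the same. The calculation finds a barrier of 12.8 kcal/mol in the gas phase.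

With the conductor-like model, acetonitrile lowers the barrier by 0.8 kcal/mol; toluene lowers it by 0.4 kcal/mol: the second counts as about the same as in the gas phase. With SMD, acetonitrile lowers the barrier by 1.0 kcal/mol; toluene lowers it by 0.5 kcal/mol: the second counts as about the same as in the gas phase. For each solvent the two continuum models, the conductor-like one and SMD, give barriers within 0.5 kcal/mol of each other.

By charge is meant the IAO charge. The labelled atoms are C4, S5 and O1 of the sulfur partner and C6 and C7 of the alkene; at them C4-C7 and O1-C6 form, and C4-S5 and C7-C6 drop to a single bond. Signs aside, the labelled atoms bear 0.29 e less charge at the transition state than at the reactant end of the path. In every 100 steps computed alike whose labelled atoms bear over 0.10 e less charge, signs aside, at the transition state, acetonitrile in the conductor-like model lowers the barrier in 31, raises it in 34 and leaves it about the same in 35: this step belongs to the 31 with the lower barrier; in SMD acetonitrile lowers this step's barrier.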